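Looking at `O=C1N(C[C@H]2CCCC[N:1]2CCC[CH2:2][Br:9])CCN1c1cccc(C(F)(F)F)c1>>O=C1N(C[C@H]2CCCC[N+:1]23CCC[CH2:2]3)CCN1c1cccc(C(F)(F)F)c1.[Br-:9]`, the forecaster reasoned that neutral reactants would give a cation and an anion in the gas phase. The change drawn is a displacement of bromide by an amine of the same chain, which closes a ring. In the reactant, N1 carries the bromobutyl chain and C2 at the far end of that chain bears Br9. Two bonds change: N1-C2 forms and C2-Br9 breaks.

What would it cost to make two ions from one neutral molecule? The forecaster judged that charge separation would be the main expense in the gas phase. It reasoned that bromide staying close to the new cation would limit the cost. It thought bromide a good leaving group and the tertiary amine a strong nucleophile. It argued that a primary carbon at C2 would help further. The forecaster reasoned that the tether would cost something because the nitrogen-carbon-bromine angle could not become fully linear. Weighing these points, the forecaster guessed one figure for the barrier.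

And what would the saddle point look like? The forecaster reasoned that in the gas phase considerable bond reorganization would be needed before the ions could separate. It expected C2-Br9 to be stretched and N1-C2 to be fairly advanced, and it guessed a length for each.

Each of these claims needs a number before it can be weighed. Behind both geometries and energies stands OrbMol v2, a neural network potential. Gas-phase electronic energy is meant, counted from the minimum at the start of the path.

How high is the saddle point, then? This step has a barrier of 23.5 kcal/mol. The blind forecast of 22.0 kcal/mol for the barrier turned out 1.5 kcal/mol too low. What separates the two sides of the step? The computation yields a reaction energy of -6.8 kcal/mol between the minima at either end, the products staying together as an ion pair. The barrier rests on a single starting conformer.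

Next comes the geometry, beginning with the breaking bond. The optimised structures show C2-Br9 measuring 1.95 Å in the path's first minimum, next to C2-Br9 measuring 2.49 Å at the transition state. The forecast of 2.57 Å for C2-Br9 lay 0.08 Å too long.

What do the distances at the saddle point amount to in bonding? The Wiberg bond orders were computed with GFN2-xTB. The saddle point has a C2-Br9 bond order of 0.55 at the saddle point and an N1-C2 bond order of 0.32.

One length remains to be checked, that of the forming bond. The structures give N1-C2 of length 1.51 Å in the path's last minimum and N1-C2 measuring 2.05 Å at the saddle point. The guess of 2.03 Å for N1-C2 proved 0.02 Å too short. The potential aims to copy ωB97M-V in def2-TZVPD.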